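Question: for the step `COC(=O)[C@H:5]([CH3:9])[N+:3](C)(C)[O-:7]>>COC(=O)[CH:5]=[CH2:9].C[N:3](C)[OH:7]`, what does the phrase "the barrier" stand for once the way of computing it is spelled out?

Answer. The bonds come first. H9-O7 forms, H9-C9 breaks and C5-N3 breaks. C9-C5 rises to a double bond. In the reactant `COC(=O)[C@H:5]([CH3:9])[N+:3](C)(C)[O-:7]` the oxygen O7 carries the formal negative charge and the nitrogen N3 the formal positive one. O7 is bonded to N3, N3 to C5, C5 to C9, and C9 holds H9. The hydrogen passes from the methyl carbon to the oxide oxygen, and the nitrogen leaves the carbon that bears the ester group. The products are the alkene `C=CC(=O)OC` and the hydroxylamine `CN(C)O`. In the saddle point that was located, the ester carbonyl group is s-trans to the forming C9-C5 double bond.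

How high does this saddle point lie above the reactant, and does one number answer that? A convention has to be fixed for the energies: barriers are counted from the reactant at its lowest located minimum; unless something else is named they are given in electronic energy, in the gas phase, at ωB97M-V/def2-TZVP//B3LYP-D3(BJ)/def2-SVP. Under this convention the calculation finds a 24.7 kcal/mol barrier in electronic energy above the reactant at its lowest located minimum at ωB97M-V/def2-TZVP//B3LYP-D3(BJ)/def2-SVP in the gas phase.

What do other levels give for the same geometries? Side by side, keeping the structures of the saddle point and of the minima on both sides as B3LYP-D3(BJ)/def2-SVP gave them, the barrier in electronic energy above the reactant at its lowest located minimum in the gas phase is 12.8 kcal/mol at B3LYP-D3(BJ)/def2-SVP, 24.8 kcal/mol at M06-2X/6-31G(d), 25.2 kcal/mol at M06-2X/def2-TZVP, 22.5 kcal/mol at ωB97X-D/def2-TZVP and 24.7 kcal/mol at ωB97M-V/def2-TZVP. Each of these can also be quoted as a shift against the level of the geometry. Set against B3LYP-D3(BJ)/def2-SVP, M06-2X/6-31G(d)//B3LYP-D3(BJ)/def2-SVP raises the barrier, counted from the reactant at its lowest located minimum, by 12.1 kcal/mol, both in electronic energy in the gas phase. With the other basis set for that functional, set against B3LYP-D3(BJ)/def2-SVP, M06-2X/def2-TZVP//B3LYP-D3(BJ)/def2-SVP raises the barrier, counted from the reactant at its lowest located minimum, by 12.4 kcal/mol, both in electronic energy in the gas phase. For the next functional, set against B3LYP-D3(BJ)/def2-SVP, ωB97X-D/def2-TZVP//B3LYP-D3(BJ)/def2-SVP raises the barrier, counted from the reactant at its lowest located minimum, by 9.7 kcal/mol, both in electronic energy in the gas phase.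

What does a surrounding medium do to the same saddle point? Two continuum models were applied for each of two solvents. For acetonitrile, going from the gas phase to a conductor-like polarizable continuum model of acetonitrile at B3LYP-D3(BJ)/def2-SVP, in electronic energy, raises the barrier, counted from the reactant at its lowest located minimum, by 4.5 kcal/mol. With the second model of that solvent, going from the gas phase to the SMD (solvation model based on density) continuum model of acetonitrile at B3LYP-D3(BJ)/def2-SVP, in electronic energy, raises the barrier, counted from the reactant at its lowest located minimum, by 3.1 kcal/mol. For toluene, going from the gas phase to a conductor-like polarizable continuum model of toluene at B3LYP-D3(BJ)/def2-SVP, in electronic energy, raises the barrier, counted from the reactant at its lowest located minimum, by 2.5 kcal/mol. Finally, going from the gas phase to the SMD (solvation model based on density) continuum model of toluene at B3LYP-D3(BJ)/def2-SVP, in electronic energy, raises the barrier, counted from the reactant at its lowest located minimum, by 1.2 kcal/mol.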